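A: Two drawings to start from: `C=[CH:2][CH:12](O)[CH:5](C)[CH:6]=O>>C/[CH:5]=[CH:12]\O.C=[CH:2][CH:6]=O` and `C[CH:3]([O:11][NH2:10])[C:1](N)=O>>[H]/[N:10]=[O+:11]/[CH-:3]C.N[CH:1]=O`. We call them the first reaction and the second reaction, in that order.

B: Take the first reaction. Begin at C12, the carbon with the hydroxyl group.

A: The molecule going in is one open chain of five carbons with a methyl branch. At one end stands the vinyl group, whose inner carbon is C2; at the other end stands the aldehyde group, whose carbon is C6. Between them lie C12, with the hydroxyl group, and C5, with the methyl group. The drawing holds no ring and no formal charge.

B: Now the bonds at C2, the vinyl carbon attached to C12.

A: C12-C2 breaks and C6-C2 forms. The vinyl group changes its point of attachment, from the carbon with the hydroxyl group to the aldehyde carbon. C5-C6 breaks as well, and the aldehyde carbon parts from the chain.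

B: Then C5 and C12 have each lost a carbon neighbour and still share a bond.

A: Yes, and C12-C5 rises to a double bond. At the transition state the reacting atoms C2, C12, C5 and C6 form a ring of four atoms.

B: In that ring C2 stands between C12 and C6. Name the two fragments at the end, and say where the hydroxyl group on C12 goes.

A: The hydroxyl group stays on C12 and the methyl group stays on C5. Those two carbons make up the enol, `C/[CH:5]=[CH:12]\O`, three carbons long. The other fragment, `C=[CH:2][CH:6]=O`, is the vinyl group joined to the aldehyde carbon C6, and the carbonyl oxygen is still on C6. New at the end are the double bond between C5 and C12, the bond from the vinyl group to C6, and two molecules in place of one.

A: Each barrier is counted from the minimum at the reactant end of the path; all stand at ωB97M-V/def2-TZVP on geometries from B3LYP-D3(BJ)/def2-SVP in the gas phase. Zero-point and thermal terms come from a frequency calculation at B3LYP-D3(BJ)/def2-SVP, at 298.15 K. For the first reaction, in kcal/mol: 72.9 in electronic energy, 71.2 with zero-point energy, 70.6 as an enthalpy, 72.3 as a free energy (harmonic, 1 atm), 72.0 as a free energy (low modes after Grimme, 1 M).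

B: Now the second reaction, and start at O11, the oxygen on C3.

A: The molecule going in is again one open chain. C3 bears a methyl group, a hydrogen, the oxygen O11 and the carbon C1. C1 is the carbon of a primary amide group, with its carbonyl oxygen and its amino group. O11 leads on to N10, the nitrogen of an aminooxy group, and N10 carries two hydrogens, of which H10 is one. The molecule holds two nitrogens, one in the amide group and one at the end of the oxygen arm.

B: Follow H10 away from N10.

A: N10-H10 breaks and C1-H10 forms. The hydrogen has travelled from the nitrogen of the aminooxy group to the amide carbon. C3-C1 breaks as well, and the amide carbon parts from the chain.

B: Then C1 ends up with the former H10, the amino group and the carbonyl oxygen.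

A: That fragment is formamide, `NC=O`. The other fragment, `[H]/[N:10]=[O+:11]/[CH-:3]C`, holds C3 with its methyl group, then O11, then N10 with the one hydrogen left to it.

B: The formal charges on that fragment need a word, at O11 and at C3.

A: The drawing puts a plus on O11 and a minus on C3, and it joins N10 and O11 by a double bond. C3-O11 is drawn single on both sides of the arrow. The reactant carries no formal charge, and the fragment as a whole stays neutral. New at the end are the bond from C1 to H10, the pair of opposite charges, and two molecules in place of one.

A: From electronic energy to free energy, the second reaction's barrier in kcal/mol reads 76.1 (electronic energy), 71.6 (zero-point energy added), 71.4 (enthalpy), 72.0 (free energy, harmonic, 1 atm), 71.7 (free energy, low modes after Grimme, 1 M).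

B: Each drawing has a single molecule on its left, an aldehyde with a hydroxyl group in one case and an amide with an aminooxy group in the other.

A: From 1 atm to 1 M neither free-energy barrier moves: in each reaction one species becomes one saddle point. What is left of the last step once the standard state is set aside, about -0.3 in the first reaction and about -0.4 kcal/mol in the second, is the low modes' treatment after Grimme.

B: Back to the drawings: set the aldehyde group of the first reaction beside the amide group of the second.

A: Each of those carbonyl carbons parts from its chain and ends with a new partner: the vinyl group in the first reaction, a hydrogen in the second. Each drawing has one bond that forms and two that break. In the first reaction both breaking bonds join carbon to carbon, and the new bond does too. In the second reaction one breaking bond joins carbon to carbon, the other joins nitrogen to hydrogen, and the new bond joins carbon to hydrogen. The first reaction ends with no formal charge anywhere; the second ends with two opposite charges on one fragment. The groups around them are different too: vinyl, hydroxyl and methyl on one side, aminooxy, amino and methyl on the other.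

A: With a vinyl group travelling in one drawing and a hydrogen in the other, in the second reaction a hydrogen is among the atoms whose bonds form or break, in the first reaction none is; both start from one molecule and end as more than one; the two are paired because their electronic barriers lie within 5.0 kcal/mol, their heavy atoms within three, they share no molecule and are not of one class. The second reaction's barrier is the higher by 3.2 kcal/mol in electronic energy; in free energy (low modes after Grimme, 1 M) no more than 1.0 kcal/mol lies between the two. Step by step, the first reaction's barrier less the second's changes by +2.8 with zero-point energy, by -0.4 on the way to enthalpy, by +1.1 on the way to free energy and by 0.0 kcal/mol in the last step: together +3.5 kcal/mol, from -3.2 kcal/mol in electronic energy to +0.3 kcal/mol in free energy (low modes after Grimme, 1 M); a plus raises the first reaction's barrier against the second's. No other step moves the gap as far as zero-point energy does; among pairs of this kind (a hydrogen at the changing bonds in one reaction alone; both from one molecule to more than one) drawn as this one is, computed alike, in which one step leads at all, it is that step in 81 of every 100. Zero-point energy shifts the second reaction's barrier by -4.5 and the first reaction's by -1.7 kcal/mol; 2.8 kcal/mol lies between the two steps, and the lower one is the second reaction's.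

B: N10-H10 sits at the end of the aminooxy group, on the nitrogen joined to C3 through O11.

A: The first reaction has ten modes above 2,500 cm-1 in the reactant and ten at the saddle point; the second has eight and seven; in both the first count equals the number of bonds to hydrogen atoms; in the second reaction one bond to hydrogen breaks, N10-H10, and one such mode is missing at the saddle point; in the first reaction none breaks and none is missing. Setting the bonds to hydrogen beside everything else in the two reactions, the first reaction's zero-point step has 0.0 from the modes above 2,500 cm-1 and -1.7 kcal/mol from all other modes together, the second's -5.1 and +0.6 kcal/mol: the part of the modes above 2,500 cm-1 is the lower in the second reaction, by 5.1 kcal/mol. For our pair, with a hydrogen travelling from nitrogen to carbon in the second drawing and a vinyl group travelling between two carbons in the first, the zero-point step is the lower where a hydrogen is among the atoms whose bonds form or break, as in 82 of 100 pairs of this kind; here every pair of the kind is counted, whichever step leads, and only the two zero-point steps are compared. The modes above 2,500 cm-1 are the stretches of the bonds to hydrogen; in the second reaction the hydrogen whose bond breaks has no such stretch at the saddle point, and that stretch's zero-point energy comes off the barrier; of the 5.1 kcal/mol that the modes above 2,500 cm-1 put between the two zero-point steps, all other modes together take back 2.3 kcal/mol.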